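`c1coc(/[CH:7]=[CH:6]/[CH2:3][S:9][C:8]#[N:4])n1`

Read from the drawing, the oxazole ring is bonded through its carbon between oxygen and nitrogen to C7, and the thiocyanate group is bonded through S9 to the methylene carbon C3, with C8 bearing N4 by a triple bond: `c1coc(/[CH:7]=[CH:6]/[CH2:3][S:9][C:8]#[N:4])n1>>c1coc([C@@H:7]([N:4]=[C:8]=[S:9])[CH:6]=[CH2:3])n1`. The step drawn here, read from left to right, is a [3,3]-sigmatropic rearrangement of an allylic cyanate or thiocyanate to an isocyanate or isothiocyanate. The reactant is an allyl thiocyanate, its carbon-carbon double bond lying between C7 and C6, and C6 is bonded to C3. The product is an allyl isothiocyanate, with the isothiocyanate nitrogen N4 on C7 and a terminal vinyl group made of C6 and C3. New on the product side is the N4-C7 bond, and gone is the S9-C3 bond. C3-C6 rises to a double bond, and C6-C7 drops to a single bond. C8-S9 rises to a double bond, and N4-C8, a triple bond in the reactant, is drawn as a double bond in the product. At the transition state, C3, C6, C7, N4, C8 and S9 form a ring of six atoms. In the product, C7 is a stereocentre, bonded to a hydrogen, the oxazole ring, N4 and C6. A reaction energy is the difference between the reactant and the product, each at its lowest located minimum; electronic energies in the gas phase are used throughout; the geometries come from B3LYP-D3(BJ)/def2-SVP and stay the same at both levels. At B3LYP-D3(BJ)/def2-SVP this step's reaction energy is -3.7 kcal/mol; at ωB97M-V/def2-TZVP it is 1.5 kcal/mol: the reaction energy shifts by +5.2 kcal/mol; the two levels give the reaction energy opposite signs. Among the 378 steps counted for this class, the median shift is +5.6 kcal/mol and eight of ten fall between +2.3 kcal/mol and +8.8 kcal/mol; this step is among those counted and lies inside that span. On a further step of the class, the estimate of the reaction energy at ωB97M-V/def2-TZVP is the value at B3LYP-D3(BJ)/def2-SVP plus 5.6 kcal/mol, give or take 3.3 kcal/mol (how far the span above reaches from its median); the margin is on the shift between the two levels alone, not on how accurate either level is. Worked on this step, -3.7 kcal/mol plus 5.6 kcal/mol makes 1.9 kcal/mol; the value computed at ωB97M-V/def2-TZVP is 1.5 kcal/mol, a gap of 0.4 kcal/mol, inside the margin.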